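What does the drawing settle before any calculation is consulted? The reaction is `C/[CH:2]=[CH:4]/[CH:6]=[CH:7]/CO.C[C:1]#[C:9]C#N>>C[C@H:2]1[CH:4]=[CH:6][C@@H:7](CO)[C:1](C)=[C:9]1C#N`. Start with the groups. In the open chain, the end carbon C2 bears a methyl group and the other end carbon, C7, bears a hydroxymethyl group. In the second molecule, the triple bond joins C1, which bears a methyl group, to C9, which bears the cyano group. Two bonds form: C2-C9 and C7-C1. The drawing also demands changes inside the chain: C2-C4 drops to a single bond, C6-C7 drops to a single bond, and C4-C6 rises to a double bond. C9-C1 goes from a triple bond on the left to a double bond on the right. C7 is joined to C1 and C2 to C9, so a ring of six carbon atoms closes.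

As drawn, from left to right, this step is a Diels-Alder reaction with an alkyne as the dienophile.

The structures stop there. How high is the barrier on the way to that ring? And a barrier of what kind, counted from where, and computed how? A figure means nothing until those terms are fixed. Throughout, the setting, unless another is named: electronic energy, ωB97M-V/def2-TZVP//B3LYP-D3(BJ)/def2-SVP, the gas phase, with a barrier measured from the separated molecules.

With the terms in place, the height can be asked for. The calculation gives a 23.1 kcal/mol barrier at ωB97M-V/def2-TZVP//B3LYP-D3(BJ)/def2-SVP in the gas phase, in electronic energy, above the separated molecules.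

Does that figure belong to one level of theory alone? The test is to hold the structures still and replace the method that prices them. Set side by side, the barrier in electronic energy above the separated molecules in the gas phase, always with the saddle point and the minima on both sides as optimised at B3LYP-D3(BJ)/def2-SVP, comes to 16.1 kcal/mol at B3LYP-D3(BJ)/def2-SVP, 23.0 kcal/mol at M06-2X/def2-TZVP, 17.5 kcal/mol at PBE0-D3(BJ)/def2-TZVP, 20.8 kcal/mol at ωB97X-D/def2-SVP and 23.1 kcal/mol at ωB97M-V/def2-TZVP.

A careful reader wants each of those figures measured against the level that produced the geometries. The comparison runs one level at a time. For the first pair, from B3LYP-D3(BJ)/def2-SVP to M06-2X/def2-TZVP//B3LYP-D3(BJ)/def2-SVP the barrier, counted from the separated molecules, rises by 6.9 kcal/mol; both barriers are in electronic energy in the gas phase. For the second pair, from B3LYP-D3(BJ)/def2-SVP to PBE0-D3(BJ)/def2-TZVP//B3LYP-D3(BJ)/def2-SVP the barrier, counted from the separated molecules, rises by 1.4 kcal/mol; both barriers are in electronic energy in the gas phase. For the third pair, from B3LYP-D3(BJ)/def2-SVP to ωB97X-D/def2-SVP//B3LYP-D3(BJ)/def2-SVP the barrier, counted from the separated molecules, rises by 4.7 kcal/mol; both barriers are in electronic energy in the gas phase.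

One question remains: where does the step lead once the ring has closed? The step shows a reaction energy of -55.0 kcal/mol at B3LYP-D3(BJ)/def2-SVP in the gas phase, in electronic energy, between the minima at the two ends of the path. The calculation also finds a reaction energy of -59.6 kcal/mol at ωB97M-V/def2-TZVP//B3LYP-D3(BJ)/def2-SVP in the gas phase, in electronic energy, between the minima at the two ends of the path.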